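`[CH:9]#[CH:7].CC(=O)OC[S:4][OH:1]>>CC(=O)OC[S@:4]([CH:7]=[CH2:9])=[O:1]`

`[CH:9]#[CH:7].c1cncc([S:4][OH:1])c1>>c1cncc([S@:4]([CH:7]=[CH2:9])=[O:1])c1`

As drawn, from left to right, either reaction is a syn addition of a sulfenic acid to an alkyne over five centres, giving the vinyl sulfoxide.

One change separates the two structures: the group on S4. In the acetoxymethyl member that group is a methylene carbon bonded to S4 on one side and to the single-bonded oxygen of an acetate ester on the other. In the 3-pyridyl member it is a six-membered pyridine ring, bonded to S4 through a ring carbon with one further ring carbon between it and the ring nitrogen. Either way the group sits directly on S4, an atom that gains a bond. Everything else is common. The sulfenic acid carries S4 bonded to O1, and O1 bonded to H1. The partner is acetylene, with C7 and C9 joined by a triple bond. Three bonds change in both members: O1-H1 breaks, C9-H1 forms and C7-S4 forms. C9-C7 is drawn double in the product. O1 stays on S4, now drawn with a double bond. Each product is a vinyl sulfoxide: S4 holds O1, the unchanged group and a vinyl group attached through C7, and H1 ends up on C9, the terminal methylene carbon of that vinyl group.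

At 1.0 kcal/mol or less a gap counts as too close to call; the kind of energy and the medium stay the same throughout: electronic energy, in the gas phase; both levels use one set of geometries, optimised at B3LYP-D3(BJ)/def2-SVP; either member's barrier starts from the separated molecules.

At B3LYP-D3(BJ)/def2-SVP, the acetoxymethyl member has a barrier of 14.4 kcal/mol and the 3-pyridyl member one of 8.1 kcal/mol: the 3-pyridyl member has the lower barrier, by 6.3 kcal/mol.

At B3LYP-D3(BJ)/def2-TZVP the calculation gives 15.4 kcal/mol for the acetoxymethyl member and 9.0 kcal/mol for the 3-pyridyl member; the gap is 6.4 kcal/mol, and the lower barrier is the 3-pyridyl member's.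

The acetoxymethyl member's barrier moves by +1.0 kcal/mol from B3LYP-D3(BJ)/def2-SVP to B3LYP-D3(BJ)/def2-TZVP, the 3-pyridyl member's by +0.9 kcal/mol; the 3-pyridyl member's barrier less the acetoxymethyl member's makes a gap of -6.3 kcal/mol before the change and of -6.4 kcal/mol after, a move of 0.1 kcal/mol.

Across 274 counted pairs of 197 reactions in this class, by size, the median move is 1.8 kcal/mol for a barrier and 0.4 kcal/mol for a gap, and eight gaps of ten move by 0.8 kcal/mol or less; where the gap is called at B3LYP-D3(BJ)/def2-SVP, in 119 pairs, the order holds at B3LYP-D3(BJ)/def2-TZVP in 102, turns in none and is too close to call in 17; the count takes in this pair too.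

Turning to a further pair of the class, the gap at B3LYP-D3(BJ)/def2-TZVP is usually found within 0.8 kcal/mol of the gap at B3LYP-D3(BJ)/def2-SVP; a barrier by itself moves by 1.8 kcal/mol in the median, at least twice as far as a gap (0.4 kcal/mol); how true either level is lies outside these numbers.

Here the gap moves by 0.1 kcal/mol, which is within the allowance of 0.8 kcal/mol; the 3-pyridyl member has the lower barrier at B3LYP-D3(BJ)/def2-SVP and at B3LYP-D3(BJ)/def2-TZVP alike: the order holds.

How often such an estimate holds was counted on some computed cases of the class; for further cases it may hold less often.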